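Notes to self on one ring opening. Start with the ring in `Cl[C@H:2]1[CH2:5][C:3](c2ccccc2)=[N:1]1`. It has four atoms, N1, C2, C5 and C3. C2 carries the chlorine and one hydrogen, and it is the one stereocentre as drawn. C3 carries the phenyl group and is tied to N1 by the ring's double bond. C5 is a bare methylene between C2 and C3. N1 has no substituent, just its two ring bonds. So the chlorine and the phenyl group sit on the two carbons flanking the nitrogen, and the methylene bridges those same two carbons on the other side of the ring.

Now the whole change as drawn: `Cl[C@H:2]1[CH2:5][C:3](c2ccccc2)=[N:1]1>>Cl/[CH:2]=[N:1]/[C:3](c1ccccc1)=[CH2:5]`. One molecule goes in and one comes out, with the same atoms, so this is an isomerisation. Walk around the ring bond by bond. C5-C2 breaks, and it is the one connection lost. Nothing new is joined, so the ring is gone and an open chain of four atoms is left, running C2, N1, C3, C5. The three other ring bonds each change as drawn. C5-C3 rises to a double bond, which turns C5 into a methylene end on C3. N1-C2 rises to a double bond, and C2 keeps its chlorine and its hydrogen. C3-N1 drops to a single bond, the link between the two double bonds of the chain. The chlorine stays on C2 and the phenyl group stays on C3. The stereocentre at C2 is gone in the product `[CH2:5]=[C:3](/[N:1]=[CH:2]/Cl)c1ccccc1`, and the N1-C2 double bond there is drawn with the chlorine trans to C3.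

The open question is the height of the barrier for this ring opening.

Energies are electronic, at B3LYP-D3(BJ)/def2-SVP; the barrier is counted from the minimum at the reactant end of the path; each number in a solvent rests on single points at the gas-phase geometries and is set against the gas phase; 0.5 kcal/mol or less counts as about the same. In the calculation this ring opening has a barrier of 29.7 kcal/mol in the gas phase. The conductor-like model raises the barrier by 1.2 kcal/mol in acetonitrile and raises it by 0.7 kcal/mol in toluene. The bond that breaks here is C5-C2, between the methylene carbon and the carbon that bears the chlorine. SMD raises the barrier by 2.2 kcal/mol in acetonitrile and raises it by 1.5 kcal/mol in toluene. For acetonitrile SMD leaves the barrier 1.0 kcal/mol above the conductor-like model's, the larger of the two gaps between the models. The charges are IAO charges. The labelled atoms are the four ring atoms as drawn, N1, C2, C3 and C5: C5-C2 breaks, C5-C3 rises to a double bond, N1-C2 rises to a double bond and C3-N1 drops to a single bond. Signs aside, the labelled atoms bear about as much charge at the transition state as at the reactant end of the path. Of every 100 steps computed alike whose labelled atoms bear about as much charge, signs aside, at the transition state, acetonitrile in the conductor-like model lowers the barrier in 48, leaves it about the same in 35 and raises it in 17: this step is one of the 17 with the higher barrier; in SMD acetonitrile raises this step's barrier.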